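Take nothing on trust; begin with what the drawing itself shows. The reactant `C=C(C)[N:4]1[O:9][CH:5]1O` holds a ring of three atoms: N4, O9 and C5. N4 carries an isopropenyl group outside the ring. C5 carries a hydrogen and a hydroxyl group, so this carbon is bonded to two oxygen atoms, one inside the ring and one outside it. O9 has no substituent; its only partners are N4 and C5.

The product `[H]/[O+]=[CH:5]\[N:4](C(=C)C)[O-:9]` has no ring. N4 still holds the isopropenyl group and still holds O9, which is now drawn with a negative formal charge. C5 is still bonded to N4 and is drawn with a double bond to the oxygen of the former hydroxyl group, which bears a positive formal charge and keeps its hydrogen. One bond must go: C5-O9 breaks. The reacting atoms at the transition state are the three ring atoms themselves.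

What has to be known, then? How long is the ring bond at chosen places along the way, and what does each place cost? Where on the path does the transition state lie? How high is the barrier, and what does a second level say about it?

No number means anything until its terms are fixed. For the energies, the level is B3LYP-D3(BJ)/def2-SVP in the gas phase and the energies are given in electronic energy, unless something else is named; a barrier is counted from the minimum at the reactant end of the path. For the bonds, the bond orders are of Wiberg's kind, in the IAO basis.

Start near the reactant end and look at the carbon-oxygen bond inside the ring. The calculation gives that at 7% of the stretch of the path in which the bonds change the electronic energy at B3LYP-D3(BJ)/def2-SVP in the gas phase is 4.1 kcal/mol above the minimum at the reactant end of the path, with C5-O9 at 1.48 Å (bond order 0.85).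

Is the opening done in one go? According to the calculation, the path has a single stage.

The next thing to ask is how much of the ring bond is left at the top of the profile, and where that top stands. For its place, the calculation finds that the transition state comes at 84% of the stretch of the path in which the bonds change. Looking at the same bond there, the calculation gives that at 84% of the stretch of the path in which the bonds change the electronic energy at B3LYP-D3(BJ)/def2-SVP in the gas phase is 35.3 kcal/mol above the minimum at the reactant end of the path, with C5-O9 at 1.96 Å (bond order 0.38).

How is such a position to be classed? By the calculation, judged by how far the bond changes have come, the transition state is late.

A sceptic also wants the midpoint of the bond's change located. The calculation finds that C5-O9 reaches half of its change at 63% of the stretch of the path in which the bonds change.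

There remains the height of the climb, stated as a barrier. For the ring opening the calculation gives a barrier of 35.3 kcal/mol in electronic energy above the minimum at the reactant end of the path at B3LYP-D3(BJ)/def2-SVP in the gas phase. Does one functional deserve the only say? On the same geometries, the second calculation gives a barrier of 38.6 kcal/mol in electronic energy above the minimum at the reactant end of the path at ωB97M-V/def2-TZVP//B3LYP-D3(BJ)/def2-SVP in the gas phase.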